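`CC(=O)[N-:6][N+:3](C)=[CH2:4].COC[CH:2]=[CH2:5]`

Bonds before anything else. C4-C5 forms. N6-C2 forms. C4-N3 is drawn double in the ylide and drops to a single bond. C5-C2 is drawn double in the alkene and drops to a single bond. Nothing breaks outright.

Now the molecules. I have `CC(=O)[N-:6][N+:3](C)=[CH2:4]`, with the formal plus on N3 and the formal minus on N6, the acetyl group sitting on N6. I have `COC[CH:2]=[CH2:5]`, where C2 carries the methoxymethyl arm and C5 is the free methylene end. C4 goes to C5, N6 goes to C2, so a ring closes. The product is `COC[C@H:2]1[N:6](C(C)=O)[N:3](C)[CH2:4][CH2:5]1`. I count its ring: two nitrogens and three carbons, five members. C2 becomes a stereocentre. The calculation located the saddle point in the endo shape.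

One saddle point, then. How high is it? And which height do I mean when I say that?

I fix the convention: barriers are counted from the separated molecules; unless something else is named they are given in electronic energy, in the gas phase, at ωB97M-V/def2-TZVP//B3LYP-D3(BJ)/def2-SVP. On that footing the climb is a 10.3 kcal/mol barrier in electronic energy above the separated molecules at ωB97M-V/def2-TZVP//B3LYP-D3(BJ)/def2-SVP in the gas phase.

What does the zero-point energy do to it? Here going from electronic energy to electronic energy with zero-point energy at B3LYP-D3(BJ)/def2-SVP in the gas phase raises the barrier, counted from the separated molecules, by 1.8 kcal/mol. The result is a 12.2 kcal/mol barrier in electronic energy with zero-point energy above the separated molecules at ωB97M-V/def2-TZVP//B3LYP-D3(BJ)/def2-SVP in the gas phase.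

Next kind: enthalpy. The computed value is an 11.5 kcal/mol barrier in enthalpy above the separated molecules at ωB97M-V/def2-TZVP//B3LYP-D3(BJ)/def2-SVP in the gas phase.

Now free energy, two molecules becoming one saddle point. How much does that step cost? In the calculation, going from electronic energy to free energy (harmonic, 1 atm) at B3LYP-D3(BJ)/def2-SVP in the gas phase raises the barrier, counted from the separated molecules, by 15.3 kcal/mol. That leaves me with a 25.6 kcal/mol barrier in free energy (harmonic, 1 atm) above the separated molecules at ωB97M-V/def2-TZVP//B3LYP-D3(BJ)/def2-SVP in the gas phase.

The soft vibrations are the next thing I check. Grimme's treatment gives each vibration an entropy between that of a harmonic oscillator and that of a free rotor, leaning toward the rotor as the vibration gets softer, while zero-point energy and enthalpy remain harmonic. With it I get a 26.0 kcal/mol barrier in free energy (low modes after Grimme, 1 atm) above the separated molecules at ωB97M-V/def2-TZVP//B3LYP-D3(BJ)/def2-SVP in the gas phase.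

Last, the standard state. With harmonic modes throughout I find a 23.7 kcal/mol barrier in free energy (harmonic, 1 M) above the separated molecules at ωB97M-V/def2-TZVP//B3LYP-D3(BJ)/def2-SVP in the gas phase. With both changes made, the same saddle point stands as a 24.1 kcal/mol barrier in free energy (low modes after Grimme, 1 M) above the separated molecules at ωB97M-V/def2-TZVP//B3LYP-D3(BJ)/def2-SVP in the gas phase.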